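At the reactant end of the path no bond has yet changed, and two molecules are present: the nitrone `CC(=O)/[CH:5]=[N+:1](/C)[O-:9]` and the alkyne `COC(=O)CC[C:4]#[CH:3]`. In the nitrone, C5 carries one hydrogen and an acetyl group and is joined by a double bond to N1. N1 bears a methyl group and a formal positive charge, and it is also bonded to O9, which bears a formal negative charge. In the alkyne, C3 is the terminal carbon with its hydrogen, and a triple bond joins it to C4. C4 carries a two-carbon chain that ends in a methyl ester group. The step as a whole is drawn as `CC(=O)/[CH:5]=[N+:1](/C)[O-:9].COC(=O)CC[C:4]#[CH:3]>>COC(=O)CC[C:4]1=[CH:3][C@H:5](C(C)=O)[N:1](C)[O:9]1`. The step drawn here, read from left to right, is a 1,3-dipolar cycloaddition of a nitrone to an alkyne.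

The drawing names two bonds that form, C5-C3 and O9-C4. The terminal C3 is joined to C5, and the substituted C4 is joined to O9. In the drawn product, N1, O9, C4, C3 and C5 make up a ring of five atoms. C5-N1 drops to a single bond in that ring, and C3-C4, triple in the alkyne, is a double bond there. C5 is now a stereocentre bearing the acetyl group, and neither N1 nor O9 carries a formal charge.

Here the level is B3LYP-D3(BJ)/def2-SVP in the gas phase, energies are told in electronic energy and a barrier is measured from the complex of the two partners, save where something else is named. By bond order is meant the Wiberg bond order in the IAO basis. Two pairs of atoms deserve attention along the path, C5 with C3 and O9 with C4. 25% of the way along the stretch of the path in which the bonds change, the electronic energy at B3LYP-D3(BJ)/def2-SVP in the gas phase lies 13.1 kcal/mol above the complex of the two partners; C5-C3 measures 2.38 Å (bond order 0.15), O9-C4 measures 2.28 Å (0.15).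

Where does the transition state lie? The transition state comes at 41% of the stretch of the path in which the bonds change. How high is it? The step carries a barrier of 15.6 kcal/mol in electronic energy above the complex of the two partners at B3LYP-D3(BJ)/def2-SVP in the gas phase. Beside it stands a barrier of 17.1 kcal/mol in electronic energy above the complex of the two partners at ωB97M-V/def2-TZVP//B3LYP-D3(BJ)/def2-SVP in the gas phase. Is this transition state early or late? Early or late is judged here by the bond orders: on average the two forming bonds have come 31% of their way at the transition state (early under 40%, late over 60%), which makes it early; the place on the way, in per cent of the stretch, is a second measure. At the transition state the reacting atoms form a ring of five atoms, and the shape is s-trans: the non-reacting carbonyl group on C5 has its oxygen on the side of its bond to C5 away from the double bond C5-N1. The path runs in one stage.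

The next atoms to look at are again C5 with C3 and O9 with C4. 99% of the way along the stretch of the path in which the bonds change, the electronic energy at B3LYP-D3(BJ)/def2-SVP in the gas phase lies 30.8 kcal/mol below the complex of the two partners; C5-C3 measures 1.56 Å (bond order 0.95), O9-C4 measures 1.45 Å (0.98). At 99% of that stretch the path is not yet at its end: the energy there lies 10.0 kcal/mol above the minimum at the product end of the path. The calculation gives a -40.8 kcal/mol reaction energy in electronic energy between the minima at the two ends of the path at B3LYP-D3(BJ)/def2-SVP in the gas phase.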